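`C1C[N+:1]([O-:5])=[CH:6]C1.C[C:4](C)=[CH:3]OC(F)(F)F`

The ring comes first. Five atoms make it: C6, N1, O5, C3 and C4. I write the step down as drawn: `C1C[N+:1]([O-:5])=[CH:6]C1.C[C:4](C)=[CH:3]OC(F)(F)F>>C[C:4]1(C)[C@H:6]2CCC[N:1]2[O:5][C@H:3]1OC(F)(F)F`. The step drawn here, read from left to right, is a 1,3-dipolar cycloaddition of a nitrone to an alkene.

I read the left side. N1 stands in a ring of five atoms. O5 is bonded to N1. N1 carries a positive charge and O5 a negative one. N1 is joined to C6 by a double bond. Now the second partner. C4 and C3 share a double bond. C4 carries two methyl groups. C3 carries one hydrogen and the trifluoromethoxy group. Now the right side. C6 is bonded to C4, and O5 is bonded to C3, so a new ring of five atoms closes. C6 and N1 belong to both rings of the product. C4 has four carbon neighbours there. C3 and C6 are stereocentres as drawn.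

I fix the bookkeeping. C6-C4 forms. O5-C3 forms. Those are the two new bonds. C6-N1 drops to a single bond. C4-C3 drops to a single bond. The transition state is endo, with the trifluoromethoxy group as the reference group. The drawing takes me this far. From here I need numbers. The setting, unless another is named: electronic energy, B3LYP-D3(BJ)/def2-SVP, the gas phase, with a barrier measured from the complex of the two partners. By bond order is meant the Wiberg bond order in the IAO basis, by charge the IAO charge.

I start at the reactant end of the path. Which distances do I read for C6-C4 and O5-C3? In the calculation, the point at 3% of the stretch of the path in which the bonds change has an electronic energy at B3LYP-D3(BJ)/def2-SVP in the gas phase of 9.1 kcal/mol above the complex of the two partners, with 2.70 Å for C6-C4 (bond order 0.05), 2.46 Å for O5-C3 (0.07). Along the path the bonds change in one stage.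

Where does the transition state lie? The transition state lies at 47% of the stretch of the path in which the bonds change.

How high is it? The calculation gives a barrier that comes to 20.8 kcal/mol above the complex of the two partners, in electronic energy at B3LYP-D3(BJ)/def2-SVP in the gas phase. Beside it stands a barrier that comes to 23.8 kcal/mol above the complex of the two partners, in electronic energy at ωB97M-V/def2-TZVP//B3LYP-D3(BJ)/def2-SVP in the gas phase.

How far have the two forming bonds come at that saddle point? The two forming bonds have made 39% of their change in bond order at the transition state, on average: by that measure (under 40% early, over 60% late) it is early; where it lies on the way, in per cent of the stretch, is another measure.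

I go on and look at C6-C4 and O5-C3 once more: the point at 51% of the stretch of the path in which the bonds change has an electronic energy at B3LYP-D3(BJ)/def2-SVP in the gas phase of 20.7 kcal/mol above the complex of the two partners, with 2.14 Å for C6-C4 (bond order 0.46), 1.97 Å for O5-C3 (0.44). From the point at 51% of that stretch the energy has 43.2 kcal/mol yet to fall to the minimum at the product end of the path. Next comes a reaction energy of -22.5 kcal/mol between the minima at the two ends of the path, in electronic energy at B3LYP-D3(BJ)/def2-SVP in the gas phase.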